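The forecaster saw the structures, the bonds that change, the level, the medium and what was asked. It saw no number of the calculation. I start where it started, with the drawing. The step as drawn is `COC(=O)[c:8]1c(=O)o[cH:4][cH:9][cH:1]1.C=CC[CH:2]=[CH2:3]>>C=CC[C@@H:2]1[C@@H:4]2OC(=O)[C@@:8](C(=O)OC)([CH:1]=[CH:9]2)[CH2:3]1`. The step drawn here, read from left to right, is a Diels-Alder reaction of a 2-pyrone with an alkene. Partner A is `COC(=O)[c:8]1[cH:1][cH:9][cH:4]oc1=O`, which bears C1, C4, C8 and C9, and partner B is `C=CC[CH:2]=[CH2:3]`, which bears C2 and C3.

I read the structures. Partner A is a six-membered ring with one ring oxygen. That oxygen is bonded to C4 and to a ring carbonyl carbon. The carbonyl carbon is bonded to C8, and C8 bears the ester group. The ring carbons run on from C8 through C1 and C9 to C4. Partner B has two terminal double bonds, separated by one methylene carbon. C3 is the methylene end of the reacting one, and C2 carries the chain. The other double bond stands unchanged in the product.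

Two bonds form: C8-C3 and C4-C2. C3-C2 drops to a single bond. C8-C1 and C9-C4 drop to single bonds. C1-C9 rises to a double bond. In the product C8 is quaternary: it bears the ester group, the ring carbonyl carbon, C1 and C3. I commit to that reading.

Now the forecaster's reasoning. The forecaster reasoned that the ester group on C8 pulled density out of the ring. It reasoned that the ring oxygen on C4 pushed density toward C8. C4 should then be the more electrophilic end. The forecaster expected C8-C3 to stay the longer forming bond, since C8 would become quaternary. It expected C4-C2 to be the shorter one, since the pull at C4 would let that bond advance. The forecaster put a length on each.

The forecaster reasoned that the ring would have to give up its stabilization. It thought that the alkene was only weakly activated. It thought that dispersion and polarization would help. The forecaster concluded with one figure for the barrier. It judged that both forming bonds would be past single-bond length yet clearly formed on the way. It concluded that the transition state would be central.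

I leave the forecast there and open the calculation. The path runs in one stage. I take the forming bonds one at a time. The optimised transition state has a C8-C3 distance of 2.27 Å at the transition state. The forecast of 2.32 Å for C8-C3 was 0.05 Å too long, which counts as a hit. The other forming bond comes out as a C4-C2 distance of 2.15 Å. The forecast of 2.20 Å for C4-C2 was 0.05 Å too long, which counts as a hit. For scale, the computed product has a C8-C3 distance of 1.57 Å at the product end of the path and a C4-C2 distance of 1.55 Å.

Distances are one measure, and I want a second. Bond orders are Wiberg bond orders in the IAO basis and charges are IAO charges, at B3LYP-D3(BJ)/def2-SVP. The new bonds show C8-C3 with a bond order of 0.34 at the transition state and C4-C2 with a bond order of 0.40. In the ring, the calculation has C8-C1 with a bond order of 1.31, C9-C4 with a bond order of 1.32 and C1-C9 with a bond order of 1.52. The double bond of partner B stands as C3-C2 with a bond order of 1.47. How far has each new bond come? C8-C3 stands at 36% of its change in bond order, and C4-C2 stands at 42% of its change in bond order. The two forming bonds have made 39% of their change in bond order on average. The calculation also yields a synchronicity of 0.93 at the transition state. The blind forecast that the transition state would be central does not hold: the transition state is early.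

Now the energy. What follows is electronic energy at B3LYP-D3(BJ)/def2-TZVP on geometries from B3LYP-D3(BJ)/def2-SVP in the gas phase wherever nothing else is named, with each barrier counted from the separated molecules. Across the whole step, the calculation has a reaction energy of -20.8 kcal/mol in electronic energy between the separate, relaxed molecules of the two sides at B3LYP-D3(BJ)/def2-TZVP//B3LYP-D3(BJ)/def2-SVP in the gas phase. Next I split the climb. Partner A needs 22.3 kcal/mol of electronic energy to distort partner A into its transition-state shape at B3LYP-D3(BJ)/def2-SVP in the gas phase. Partner B needs 12.0 kcal/mol of electronic energy to distort partner B into its transition-state shape at B3LYP-D3(BJ)/def2-SVP in the gas phase. The two partners then meet with an electronic interaction energy of -18.9 kcal/mol between the two distorted partners at the transition state at B3LYP-D3(BJ)/def2-SVP in the gas phase. The 22.3 kcal/mol of electronic energy to distort partner A, the 12.0 kcal/mol of electronic energy to distort partner B and the electronic interaction energy of -18.9 kcal/mol between them add up to the barrier of 15.4 kcal/mol in electronic energy above the separated molecules at B3LYP-D3(BJ)/def2-SVP in the gas phase. One height remains. The step comes out with a barrier in electronic energy above the separated molecules at B3LYP-D3(BJ)/def2-TZVP//B3LYP-D3(BJ)/def2-SVP in the gas phase that comes to 19.7 kcal/mol. The blind forecast of 22.0 kcal/mol for the barrier in electronic energy above the separated molecules at B3LYP-D3(BJ)/def2-TZVP//B3LYP-D3(BJ)/def2-SVP in the gas phase was 2.3 kcal/mol too high. With the geometries unchanged, a better level, ωB97M-V/def2-TZVP, gives this step a barrier of 19.8 kcal/mol and a reaction energy of -33.2 kcal/mol.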